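`Fc1cc(F)cc([N+:5]([BH3-:3])=[CH2:7])c1>>Fc1cc(F)cc([N:5]([BH2:3])[CH3:7])c1`

`COc1ccc([N+:5]([BH3-:3])=[CH2:7])cc1>>COc1ccc([N:5]([BH2:3])[CH3:7])cc1`

The two reactions drawn here belong to one class: read from left to right, each is a hydride shift from boron to carbon in the Lewis adduct of a borane and an imine.

The single change between the two structures is the aryl group on N5. In the 3,5-difluorophenyl member, fluorine atoms stand on the two ring carbons meta to N5; in the 4-methoxyphenyl member, a methoxy group stands on the ring carbon para to N5. Each reactant has a formally positive N5 with three neighbours: the ring carbon that carries it, the boron B3, and the methylene carbon C7, joined to N5 by a double bond. B3 carries three hydrogens, one of them H3, and a formal negative charge. In both reactions the H3-C7 bond forms and the B3-H3 bond breaks, and C7-N5 drops to a single bond in the same step. The aryl group sits on N5, the atom next to both B3 and C7; its fluorine atoms or its methoxy group stand further off, on a ring whose bonds are drawn alike on both sides. Each product is a neutral molecule in which N5 carries the aryl ring, a methyl group formed from C7 and the former H3, and B3 with its two remaining hydrogens.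

Each structure is the one optimised at B3LYP-D3(BJ)/def2-SVP, whatever the level of its energy; at 1.0 kcal/mol or less a gap counts as too close to call; for either member a barrier is the height above the reactant at its lowest located minimum; every barrier below is an electronic energy in the gas phase. For the 3,5-difluorophenyl member the barrier at B3LYP-D3(BJ)/def2-SVP is 25.6 kcal/mol, for the 4-methoxyphenyl member it is 28.0 kcal/mol; the 3,5-difluorophenyl member's is the lower by 2.4 kcal/mol. At ωB97M-V/def2-TZVP the calculation gives 25.8 kcal/mol for the 3,5-difluorophenyl member and 27.5 kcal/mol for the 4-methoxyphenyl member; the gap is 1.7 kcal/mol, and the lower barrier is the 3,5-difluorophenyl member's. Going from B3LYP-D3(BJ)/def2-SVP to ωB97M-V/def2-TZVP, the barrier of the 3,5-difluorophenyl member moves by +0.2 kcal/mol, that of the 4-methoxyphenyl member by -0.5 kcal/mol; the 4-methoxyphenyl member's barrier less the 3,5-difluorophenyl member's makes a gap of +2.4 kcal/mol before the change and of +1.7 kcal/mol after, a move of 0.7 kcal/mol. Over 130 counted pairs, made of 95 reactions of this class, a single barrier moves by a median of 0.7 kcal/mol, the gap of a pair by a median of 0.8 kcal/mol, signs left aside; eight of ten gaps stay within 1.5 kcal/mol; counted over the 83 pairs whose gap is called at B3LYP-D3(BJ)/def2-SVP: the same order at ωB97M-V/def2-TZVP in 69, the other order in none, too close to call in 14; this pair is among those counted. If a further pair of this class is in question, the gap at B3LYP-D3(BJ)/def2-SVP stands for the gap at ωB97M-V/def2-TZVP, give or take 1.5 kcal/mol in eight cases of ten; a barrier by itself moves by 0.7 kcal/mol in the median, no further than a gap (0.8 kcal/mol); these numbers leave aside how near either level comes to the truth. For this pair the gap's move is 0.7 kcal/mol: within the 1.5 kcal/mol that covers eight cases of ten; the pair's order holds: the 3,5-difluorophenyl member has the lower barrier at B3LYP-D3(BJ)/def2-SVP and at ωB97M-V/def2-TZVP.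

How often such an estimate holds was counted on some computed cases of the class; for further cases it may hold less often.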